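`C[C:2](=[CH2:4])[C:8](F)=[CH2:1].CC[CH:7]=[O:3]`

Six atoms carry every change of bonding in this step: C1, C8, C2 and C4 of the diene `C[C:2](=[CH2:4])[C:8](F)=[CH2:1]`, and C7 and O3 of the aldehyde `CC[CH:7]=[O:3]`. At the saddle point these reacting atoms form a ring of six, in the endo arrangement. The drawn structures say what must happen around it. C1-C7 forms and C4-O3 forms, so a ring closes. C1-C8 drops to a single bond, C2-C4 drops to a single bond, and C7-O3 drops to a single bond. C8-C2 rises to a double bond, with the fluorine on C8 and the methyl group on C2. The product is `CC[C@H:7]1[CH2:1][C:8](F)=[C:2](C)[CH2:4][O:3]1`, in which C7 keeps its ethyl group and stands between C1 and O3.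

The saddle point and the minima on both sides were optimised at B3LYP-D3(BJ)/def2-SVP in the gas phase, and every other level discussed below is a single point on those structures. Two questions are open. How high is the barrier at the level of the geometries? What does each of the other levels give for the same step?

On conventions, barriers are counted from the separated molecules; unless something else is named they are given in electronic energy, in the gas phase, at B3LYP-D3(BJ)/def2-SVP. For the cycloaddition itself the optimisation yields a 21.0 kcal/mol barrier in electronic energy above the separated molecules at B3LYP-D3(BJ)/def2-SVP in the gas phase. Next comes a 28.1 kcal/mol barrier in electronic energy above the separated molecules at B3LYP/def2-SVP//B3LYP-D3(BJ)/def2-SVP in the gas phase. The third value is a 19.9 kcal/mol barrier in electronic energy above the separated molecules at B3LYP-D3(BJ)/6-31G(d)//B3LYP-D3(BJ)/def2-SVP in the gas phase. There follow a 25.7 kcal/mol barrier in electronic energy above the separated molecules at M06-2X/6-311+G(d,p)//B3LYP-D3(BJ)/def2-SVP in the gas phase and a 26.0 kcal/mol barrier in electronic energy above the separated molecules at ωB97X-D/6-311+G(d,p)//B3LYP-D3(BJ)/def2-SVP in the gas phase.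

The reaction energies belong to a separate question: where does the product stand against the two starting molecules? The computed answer at the level of the geometries is a -27.2 kcal/mol reaction energy in electronic energy between the separate, relaxed molecules of the two sides at B3LYP-D3(BJ)/def2-SVP in the gas phase. Beside it stands a -21.9 kcal/mol reaction energy in electronic energy between the separate, relaxed molecules of the two sides at B3LYP/def2-SVP//B3LYP-D3(BJ)/def2-SVP in the gas phase. Then there is a -27.2 kcal/mol reaction energy in electronic energy between the separate, relaxed molecules of the two sides at B3LYP-D3(BJ)/6-31G(d)//B3LYP-D3(BJ)/def2-SVP in the gas phase. The remaining two values are a -28.3 kcal/mol reaction energy in electronic energy between the separate, relaxed molecules of the two sides at M06-2X/6-311+G(d,p)//B3LYP-D3(BJ)/def2-SVP in the gas phase and a -27.2 kcal/mol reaction energy in electronic energy between the separate, relaxed molecules of the two sides at ωB97X-D/6-311+G(d,p)//B3LYP-D3(BJ)/def2-SVP in the gas phase.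

What remains is the shift of each barrier, in the same order of levels. Set against B3LYP-D3(BJ)/def2-SVP, B3LYP/def2-SVP//B3LYP-D3(BJ)/def2-SVP raises the barrier, counted from the separated molecules, by 7.1 kcal/mol, both in electronic energy in the gas phase. Set against B3LYP-D3(BJ)/def2-SVP, B3LYP-D3(BJ)/6-31G(d)//B3LYP-D3(BJ)/def2-SVP lowers the barrier, counted from the separated molecules, by 1.1 kcal/mol, both in electronic energy in the gas phase. Set against B3LYP-D3(BJ)/def2-SVP, M06-2X/6-311+G(d,p)//B3LYP-D3(BJ)/def2-SVP raises the barrier, counted from the separated molecules, by 4.7 kcal/mol, both in electronic energy in the gas phase. Set against B3LYP-D3(BJ)/def2-SVP, ωB97X-D/6-311+G(d,p)//B3LYP-D3(BJ)/def2-SVP raises the barrier, counted from the separated molecules, by 5.1 kcal/mol, both in electronic energy in the gas phase.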